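Which bonds do you have to make and break to get from one side to the other of `C[BH-:1](C)[N+:9](C)=[CH2:7]>>C[B:1](C)[N:9](C)[CH3:7]`?

The step drawn here, read from left to right, is a hydride shift from boron to carbon in the Lewis adduct of a borane and an imine. The step starts from the Lewis adduct of the borane and the imine, and the B-N bond stays; the saddle point and the path are computed here for that adduct alone, in the gas phase.

You make one bond and break one: H1-C7 forms and B1-H1 breaks. What do you see on the left? One molecule, neutral overall, with a formal negative charge on B1 and a formal positive charge on N9. At B1 you find two methyl groups, the hydrogen H1 and the bond to N9. At C7, a methylene end, you find two hydrogens and a double bond to N9. How far apart are the two atoms of the new bond? As drawn on the left, H1 is three bonds from C7, along the chain through B1 and N9. What stands on the right? Again one molecule, this one with no formal charge on any atom. B1 has three neighbours there: two methyl carbons and N9. C7 holds three hydrogens, the former H1 among them, and is now a methyl carbon on N9. C7-N9 drops to a single bond.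

Geometries, harmonic frequencies and energies are all computed at B3LYP-D3(BJ)/def2-SVP in the gas phase; throughout this class one molecule becomes another; both reaction energies are differences between the reactant and the product, each at its lowest located minimum, product side less reactant side. A correction of +1.3 kcal/mol leads from this step's reaction energy of -35.4 kcal/mol in electronic energy to -34.1 kcal/mol with zero-point energy. Every vibration keeps some energy even at absolute zero, its zero-point energy; as many molecules leave as entered, and what changes is how stiff the vibrations are. Taking every class together, over 14,077 computed steps in which one molecule becomes another, none larger than 26 non-hydrogen atoms, around a median of 0.0 kcal/mol, four in five of the corrections lie from -0.9 kcal/mol to +1.8 kcal/mol; so a step of no known class is estimated by its electronic reaction energy unchanged, with 1.8 kcal/mol as the margin. Set apart as this class, 90 counted steps show a median correction of +1.8 kcal/mol, with +1.1 kcal/mol to +2.8 kcal/mol for four in five; this step lies inside that range. To estimate the reaction energy with zero-point energy of a further step of this class, add 1.8 kcal/mol to its electronic reaction energy and allow 1.0 kcal/mol, that range's farthest reach from its median; the margins told here describe the correction's spread, not the reaction energy's accuracy. This step by the coarser rule: -35.4 kcal/mol unchanged, against -34.1 kcal/mol from the calculation, a gap of 1.3 kcal/mol, inside that rule's margin of 1.8 kcal/mol. The class's rule, worked likewise: -35.4 kcal/mol plus 1.8 kcal/mol gives -33.6 kcal/mol, 0.5 kcal/mol from the computed -34.1 kcal/mol, inside the class's margin of 1.0 kcal/mol; here the class's rule comes nearer.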